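`C=[C:7](C)[NH:2][CH:8]=[O:1]`

The ring we draw at the saddle point has four atoms, C7, N2, C8 and O1, and every bond that changes in `C=[C:7](C)[NH:2][CH:8]=[O:1]>>[H]/[N:2]=[CH:8]/[O:1][C:7](=C)C` lies inside it. Let us read the two ends on the board, slowly. On the left, C7 carries a methyl group and a methylene end and is bonded to N2; N2 carries a hydrogen and is bonded to C8; and C8 carries a hydrogen and a double bond to O1. On the right, C7 still has its methyl group and its methylene end, but it is bonded to O1; O1 is bonded to C8, and C8 is doubly bonded to N2, which keeps its hydrogen. Counting atoms on each side, we find that the two ends hold the same atoms. C7 simply changes partner from N2 to O1. The new bond C7-O1 forms and N2-C7 breaks. In the same step N2-C8 rises to a double bond and C8-O1 drops to a single bond.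

The drawing gives us no height for this saddle point, so we turn to the calculation. It locates the saddle point and the minima on both sides at B3LYP-D3(BJ)/def2-SVP in the gas phase. Then M06-2X/def2-TZVP and ωB97M-V/def2-TZVP come in as single points on those same optimised structures. What does going to each of these two levels do to the barrier? How high is the barrier at each of the three levels? And what reaction energy does each level give for the two ends of the path?

Barriers are counted from the minimum at the reactant end of the path; unless something else is named they are given in electronic energy, in the gas phase, at B3LYP-D3(BJ)/def2-SVP.

We take the shifts one at a time. Set against B3LYP-D3(BJ)/def2-SVP, M06-2X/def2-TZVP//B3LYP-D3(BJ)/def2-SVP moves the barrier, counted from the minimum at the reactant end of the path, by 0.2 kcal/mol, which counts as about the same, both in electronic energy in the gas phase.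

Next comes the other shift. Set against B3LYP-D3(BJ)/def2-SVP, ωB97M-V/def2-TZVP//B3LYP-D3(BJ)/def2-SVP lowers the barrier, counted from the minimum at the reactant end of the path, by 2.9 kcal/mol, both in electronic energy in the gas phase.

With the shifts on the board, we write the barriers themselves beside them, in the same order of levels. With the saddle point and the minima on both sides kept as optimised at B3LYP-D3(BJ)/def2-SVP, the barrier in electronic energy above the minimum at the reactant end of the path in the gas phase comes to 68.2 kcal/mol at B3LYP-D3(BJ)/def2-SVP, 68.3 kcal/mol at M06-2X/def2-TZVP and 65.3 kcal/mol at ωB97M-V/def2-TZVP.

Now the reaction energies, in that order again. For the two ends of this step, the calculation arrives at a reaction energy of 21.7 kcal/mol in electronic energy between the minima at the two ends of the path at B3LYP-D3(BJ)/def2-SVP in the gas phase. For the same pair of minima we then write down a reaction energy of 17.7 kcal/mol in electronic energy between the minima at the two ends of the path at M06-2X/def2-TZVP//B3LYP-D3(BJ)/def2-SVP in the gas phase. Beside it on the board goes a reaction energy of 17.9 kcal/mol in electronic energy between the minima at the two ends of the path at ωB97M-V/def2-TZVP//B3LYP-D3(BJ)/def2-SVP in the gas phase.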